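A: Take the step as drawn: `c12cc(Cl)ccc1sc(c2C)C(N1CC([N:8]2CC(C2)NC(=O)c2nccs2)C1)=O.C[CH2:1][Br:9]>>Cc1c(C(=O)N2CC([N@+:8]3([CH2:1]C)C[C@@H](NC(=O)c4nccs4)C3)C2)sc2ccc(Cl)cc12.[Br-:9]`. The substrate holds two four-membered rings, each with one nitrogen. N8 bears three carbons and no hydrogen, and one of those carbons belongs to the other ring, whose nitrogen is an amide nitrogen. C1 is a methylene carbon with a methyl group and Br9 on it.

B: And what has to change between the two sides?

A: N8-C1 forms and C1-Br9 breaks. In the product N8 carries four carbons and a formal positive charge, and Br9 is a bromide anion. As drawn, the step is a halide displacement at carbon by a tertiary amine.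

B: N8 has three carbons around it, and C1 has a methyl group next to it. What does that leave open?

A: Four questions: how long the two bonds are at the saddle point, how much bonding each carries there, which partner gives up charge, and how high the barrier is.

B: Lengths, then.

A: The bromoethane shows a C1-Br9 separation of 1.95 Å in the path's first minimum. The two reacting bonds stand at 1.96 Å for N8-C1 and 2.54 Å for C1-Br9 in the transition structure. The cation has N8-C1 at 1.51 Å at the path's end.

B: How much bonding do those two distances carry?

A: Here bond orders (Wiberg) and charges come from GFN2-xTB. The calculation gives N8-C1 with a bond order of 0.35 at the saddle and C1-Br9 with a bond order of 0.53.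

B: Which partner gives electrons?

A: On charge, the substrate has given up charge at the saddle point, and the bromoethane has taken up charge at the transition state.

B: How high is the barrier?

A: Both geometries and energies rest on the neural network potential OrbMol v2. Throughout, barriers count from the complex of both partners, as gas-phase free energy (298 K, 1 atm, low modes after Grimme), unless said otherwise. The step comes out with a 32.7 kcal/mol barrier. The path began from one initial conformer. The potential imitates ωB97M-V/def2-TZVPD.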